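The groups on the reacting atoms can be read from the labelled reaction `c12c(c(nc(Nc3ccc(-n4cnc(n4)C)c(c3)OC)n1)NC)C[CH2:8][C@@:9]2([O:1][C:4](C)=[O:5])c1ccc(F)cc1>>n1c(c2c(nc1Nc1cc(OC)c(-n3cnc(n3)C)cc1)[C:9](c1ccc(F)cc1)=[CH:8]C2)NC.[OH:5][C:4](=[O:1])C`. C9 carries the acetate through O1, a fluorophenyl group and a bond to a carbon of the pyrimidine ring. Its neighbour C8 is a ring methylene carbon that bears H8. The carbocycle fused to the pyrimidine has five ring atoms. In the acetate, C4 holds O1, the carbonyl oxygen O5 and a methyl group. This is a loss of acetic acid from an acetate. Two bonds break, C9-O1 and C8-H8, and one forms, O5-H8. In the drawn product, C8-C9 becomes a double bond and O1-C4 rises to a double bond, while C4-O5 becomes a single bond.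

What do the three bonds that form or break measure at the transition state, and is H8 nearer to C8 or to O5 there? For the reactant, the computation yields C9-O1 at 1.46 Å at the path's start, next to a C8-H8 distance of 1.09 Å at the path's reactant end. The saddle point shows 1.44 Å for O5-H8 and 2.20 Å for C9-O1 and 1.23 Å for C8-H8. In the acetic acid formed, the new bond has an O5-H8 length of 0.98 Å in the path's last minimum.

How far has each bond changed at the transition state? Here, the Wiberg bond orders come from GFN2-xTB. For the two breaking bonds, the optimised structure has a C9-O1 bond order of 0.19 in the transition structure and a C8-H8 bond order of 0.58. The forming bond to H8 shows an O5-H8 bond order of 0.25. Within the acetate unit, the same structure has a C4-O5 bond order of 1.41, beside an O1-C4 bond order of 1.51. The ring bond between the two carbons has a C8-C9 bond order of 1.25.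

What is the barrier, and where do the products lie?

The neural network potential OrbMol v2 gave both energies and geometries. The potential imitates ωB97M-V in def2-TZVPD. The electronic energies were corrected by a small network trained on like steps at the potential's target DFT level. For the height of the step, gas-phase free energy (298 K, 1 atm, Grimme's treatment of low modes) is meant, counted from the minimum at the start of the path. The calculation assigns the step an activation barrier of 35.2 kcal/mol. On the product side stands a reaction energy that comes to -6.8 kcal/mol between the two end minima, with the products together as one complex. The path started from a single starting conformer. A hydrogen bond that is not drawn joins the former H8 to a ring nitrogen at the end. The thermal terms come from the potential without the correction.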